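A trimethylsilyl group on one side and a carbonyl group on the other: these flank the methylene carbon in `C[Si:2](C)(C)[CH2:3][C:6](c1ccoc1)=[O:5]>>C[Si:2](C)(C)[O:5][C:6](c1ccoc1)=[CH2:3]`. The carbonyl carbon C6 also bears a furan ring, joined through a ring carbon that has no bond to the ring oxygen. As drawn, from left to right, this step is a 1,3-shift of a silyl group from carbon to oxygen.

The reactant is a ketone with silicon on the carbon beside the carbonyl group. Si2 carries three methyl groups and C3, so all four of its bonds go to carbon. C3 carries two hydrogens besides Si2 and C6. C6 has three neighbours: C3, O5 and the furan ring. O5 is bound to C6 alone, through a double bond. The furan is a five-membered ring with one oxygen atom, and none of its bonds stands among those that change. Neither molecule carries a formal charge, and both contain the same atoms, so the product is an isomer of the reactant.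

Four bonds are involved. The Si2-C3 bond breaks, and the Si2-O5 bond forms. C3-C6 rises to a double bond, and C6-O5 drops to a single bond. The product is a silyl enol ether: O5 now links Si2 to C6, and C3 is a terminal methylene end, double-bonded to C6. Si2 now has oxygen as its fourth neighbour, and C6 still bears the furan ring.

Gas phase, electronic energies, barriers from the reactant at its lowest located minimum; the geometries come from B3LYP-D3(BJ)/def2-SVP. Between B3LYP-D3(BJ)/def2-SVP and B3LYP-D3(BJ)/def2-TZVP this step's barrier moves by -1.5 kcal/mol: from 33.6 kcal/mol to 32.1 kcal/mol. Eight of ten of the 118 steps of its class computed alike show a move between -2.1 kcal/mol and -1.2 kcal/mol, with a median of -1.6 kcal/mol: this step lies inside that span. A next step of this class computed alike: its barrier at B3LYP-D3(BJ)/def2-SVP plus the class's median, give or take 0.5 kcal/mol, is what to expect at B3LYP-D3(BJ)/def2-TZVP: it held in eight of ten or more of these steps. This step's own sum, 32.0 kcal/mol, misses its barrier at B3LYP-D3(BJ)/def2-TZVP by 0.1 kcal/mol: within the allowance; without the median added the miss is 1.5 kcal/mol; this step is one of the 118 steps counted.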